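`C[C:9]1=[C:5](C)[C@@H:3](F)[C:1]1=O`

I start with the drawing. The ring has four atoms. C1 is the carbonyl carbon. C3 sits next to it and bears a fluorine and a hydrogen. C5 is bonded to C3 and bears a methyl group. C9 closes the ring back to C1 and bears the other methyl group. C5 and C9 share the ring double bond.

The step as drawn is `C[C:9]1=[C:5](C)[C@@H:3](F)[C:1]1=O>>C[C:9](/[C:5](C)=[CH:3]/F)=[C:1]=O`.

As drawn, from left to right, this step is an electrocyclic ring opening of a cyclobutenone to a vinylketene.

I read the bonds next. C1-C3 breaks. C5-C3 rises to a double bond. C1-C9 rises to a double bond. C9-C5 drops to a single bond. That is all the drawing gives me, so I move on to what a forecaster made of it.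

The forecaster reasoned that the fluorine would turn outward during the opening. It reasoned that a fluorine lone pair could then feed the breaking C1-C3 bond. That outward turn should bring the barrier below that of a ring with no fluorine. The forecaster assumed the two methyl groups would be electronic spectators.

For the energy of the two ends, the forecaster argued that opening the ring would give energy back. It thought the new ketene unit would take energy, and it thought fluorine on an alkene carbon would take more. The vinylketene should then lie above the cyclobutenone.

Now I need real energies, and I fix the ground first: energies are given in electronic energy at ωB97M-V/def2-TZVP//B3LYP-D3(BJ)/def2-SVP in the gas phase, unless something else is named, and a barrier is counted from the reactant at its lowest located minimum.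

How high is the saddle point? The barrier in electronic energy above the reactant at its lowest located minimum in the gas phase, always with the saddle point and the minima on both sides as optimised at B3LYP-D3(BJ)/def2-SVP, comes to 25.0 kcal/mol at B3LYP-D3(BJ)/def2-SVP, 28.4 kcal/mol at M06-2X/6-311+G(d,p), 29.9 kcal/mol at ωB97X-D/6-311+G(d,p), 29.4 kcal/mol at ωB97X-D/def2-TZVP and 29.0 kcal/mol at ωB97M-V/def2-TZVP.

The blind forecast of 24.0 kcal/mol for the barrier in electronic energy above the reactant at its lowest located minimum at ωB97M-V/def2-TZVP//B3LYP-D3(BJ)/def2-SVP in the gas phase was 5.0 kcal/mol too low.

I now compare each level with the one that made the geometries. In electronic energy in the gas phase, the change from B3LYP-D3(BJ)/def2-SVP to M06-2X/6-311+G(d,p)//B3LYP-D3(BJ)/def2-SVP raises the barrier, counted from the reactant at its lowest located minimum, by 3.4 kcal/mol. I take the next one. In electronic energy in the gas phase, the change from B3LYP-D3(BJ)/def2-SVP to ωB97X-D/6-311+G(d,p)//B3LYP-D3(BJ)/def2-SVP raises the barrier, counted from the reactant at its lowest located minimum, by 4.9 kcal/mol. One more comparison remains. In electronic energy in the gas phase, the change from B3LYP-D3(BJ)/def2-SVP to ωB97X-D/def2-TZVP//B3LYP-D3(BJ)/def2-SVP raises the barrier, counted from the reactant at its lowest located minimum, by 4.4 kcal/mol.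

Last I put a continuum around the molecule. Going from the gas phase to a conductor-like polarizable continuum model of acetonitrile at B3LYP-D3(BJ)/def2-SVP, in electronic energy, raises the barrier, counted from the reactant at its lowest located minimum, by 1.9 kcal/mol. I switch the model and keep the solvent. Going from the gas phase to the SMD (solvation model based on density) continuum model of acetonitrile at B3LYP-D3(BJ)/def2-SVP, in electronic energy, raises the barrier, counted from the reactant at its lowest located minimum, by 2.6 kcal/mol. Then I switch the solvent. Going from the gas phase to the SMD (solvation model based on density) continuum model of toluene at B3LYP-D3(BJ)/def2-SVP, in electronic energy, raises the barrier, counted from the reactant at its lowest located minimum, by 1.8 kcal/mol.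

That settles the climb, and I turn to where the step leads.

The path ends with a reaction energy in electronic energy between the minima at the two ends of the path at ωB97M-V/def2-TZVP//B3LYP-D3(BJ)/def2-SVP in the gas phase that comes to 6.8 kcal/mol.

The separated species have a reaction energy in electronic energy between the separate, relaxed molecules of the two sides at ωB97M-V/def2-TZVP//B3LYP-D3(BJ)/def2-SVP in the gas phase that comes to 6.8 kcal/mol.

The geometry's own level has a reaction energy in electronic energy between the minima at the two ends of the path at B3LYP-D3(BJ)/def2-SVP in the gas phase that comes to 4.1 kcal/mol.

The blind forecast of 6.0 kcal/mol for the reaction energy in electronic energy between the separate, relaxed molecules of the two sides at ωB97M-V/def2-TZVP//B3LYP-D3(BJ)/def2-SVP in the gas phase was 0.8 kcal/mol too low, which counts as a hit.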